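What actually happens in this step, atom by atom, and how should I think about its barrier?

Start with the drawing and the groups around the reacting atoms: `CC(=O)[N-:6]/[N+:3](C)=[N:8]/C1CC1.C[CH:1]=[CH2:5]>>CC(=O)[N:6]1[N:3](C)[N:8](C2CC2)[CH2:5][C@@H:1]1C`.

As drawn, from left to right, this step is a 1,3-dipolar cycloaddition of an azimine to an alkene.

The azimine is a chain of three nitrogens. N6, at one end, bears an acetyl group and the formal negative charge. N3, in the middle, bears a methyl group and the formal positive charge, and it is doubly bonded to N8, which bears a cyclopropyl group. In the alkene, C1 bears a methyl group and one hydrogen, C5 is a methylene end, and the double bond joins the two.

Now take the changes between the labelled atoms. A new bond N8-C5 forms, and a new bond N6-C1 forms. N8-N3 drops to a single bond, and C5-C1 drops to a single bond. The drawn product is a five-membered ring of three nitrogens and two carbons, in the sequence N6, N3, N8, C5, C1, and it carries no formal charges. C1 is a stereocentre in the product as drawn.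

Nothing was optimised in a solvent model: the gas-phase geometries are kept, and the energy in such a model is computed on them as they are; the level is B3LYP-D3(BJ)/def2-SVP throughout, and the kind of energy is electronic; a barrier is counted from the separated molecules. This step's numbers are for its endo transition state.

For this step the calculation gives a barrier of 7.6 kcal/mol in the gas phase and of 9.4 kcal/mol in a conductor-like polarizable continuum model of toluene; that makes a shift of +1.8 kcal/mol.

Looking at all 203 counted steps of this class, the shifts centre on a median of +2.3 kcal/mol, with eight of ten inside +1.0 kcal/mol to +3.5 kcal/mol; this step belongs to those counted and lies within that span.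

With a further step of the class in view, add 2.3 kcal/mol to its barrier in the gas phase to estimate the one in the conductor-like model of toluene; that estimate has a margin of 1.3 kcal/mol (so far does the span reach from its median); the margin speaks of the shift alone and leaves open whether the continuum model is right; with 1.3 kcal/mol of margin on 2.3 kcal/mol, eight cases of ten share the sign of the shift, while its size runs from +1.0 kcal/mol to +3.5 kcal/mol.

On the present step 7.6 kcal/mol plus 2.3 kcal/mol comes out at 9.9 kcal/mol, beside 9.4 kcal/mol computed in the conductor-like model of toluene, and that leaves 0.5 kcal/mol, inside the margin; had nothing been added, 1.8 kcal/mol would lie between the two.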